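The bonds to be made, and the double bonds to be given up, are named by the atom labels in `[H]/[N:2]=[C:8](\O)C/[CH:1]=[CH:4]/C>>C[C@H:4]1[NH:2][C@:8]2(O)C[C@@H:1]21`. This step is classed by the bonds that change in it: a carbon-carbon bond forms, a carbon-nitrogen bond forms, a carbon-carbon double bond becomes a single bond and a carbon-nitrogen double bond becomes a single bond; the other members are steps that start from one molecule, taken from a public data set and computed anew, that share this pattern. Of a structure only the changing bonds, and which of them have an atom in common, decide on membership; 9 non-hydrogen atoms is the largest member's size. The reactant is an imidic acid with a chain of five carbons. C8 is its imidic carbon: it carries a hydroxyl group, is double-bonded to N2 and is joined to a methylene group. N2 carries one hydrogen. The methylene group links C8 to C1, and C1 is double-bonded to C4. Each of these two alkene carbons carries one hydrogen, C4 also carries a methyl group, and the double bond is drawn trans. C8-C1 forms between two atoms that are separated by the methylene carbon in the reactant. C4-N2 forms between the methyl-bearing alkene carbon and the nitrogen. C1-C4 drops to a single bond, and C8-N2 drops to a single bond. The product is a fused bicycle: a three-membered ring of C1, C8 and the methylene carbon shares the C8-C1 bond with a four-membered ring of C1, C4, N2 and C8. C8 now bears its hydroxyl group on a saturated ring-fusion carbon, N2 is a ring amine nitrogen with its hydrogen, and C1, C4 and C8 are drawn as stereocentres. Both barriers are electronic energies in the gas phase, counted from the minimum at the reactant end of the path, on geometries from B3LYP-D3(BJ)/def2-SVP. +0.4 kcal/mol: by so much this step's barrier moves from B3LYP-D3(BJ)/def2-SVP, 59.1 kcal/mol, to ωB97M-V/def2-TZVP, 59.5 kcal/mol. Eight of ten of the 91 steps of its class computed alike show a move between -6.6 kcal/mol and +1.3 kcal/mol, with a median of -2.8 kcal/mol: this step lies inside that span. Here the allowance outweighs the class's median move, -2.8 kcal/mol; what carries over to a next step computed alike is the barrier at B3LYP-D3(BJ)/def2-SVP plus the class's median, with an allowance of 4.1 kcal/mol, as an estimate of the barrier at ωB97M-V/def2-TZVP: of the steps counted, eight of ten or more bear that out. With nothing added this step's barriers at B3LYP-D3(BJ)/def2-SVP and at ωB97M-V/def2-TZVP lie 0.4 kcal/mol apart; the class's median added gives a sum of 56.3 kcal/mol, 3.2 kcal/mol away: within the allowance; on this step the median added makes the miss larger, not smaller. This step belongs to the 91 steps counted.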